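A student asks: how high is the barrier in this step? Before any figure, look at the drawing and read it from the metal outward.

`[Pd+:1]<-1([C@@H:3](C(=O)OC)[CH2:6]c2cccc(c2C(=O)/C=C\N(Cc2ccccc2)O)Cl)<-[P:4](C)(CCC[P:2]1(C)C)C>>[PdH+:1]<-1<-2(<-[P:2](C)(CCC[P:4]1(C)C)C)<-[CH:3](C(OC)=O)=[CH:6]2c1c(c(Cl)ccc1)C(=O)/C=C\N(Cc1ccccc1)O`

The step is a beta-hydride elimination at cationic palladium. On the left, Pd1 holds C3, a carbon that bears a methyl ester and one hydrogen. C3 is bonded to C6, which bears H6 and a benzene ring. The ring carbon next to that attachment bears a ketone, and the following ring carbon bears a chlorine. The ketone leads on to a carbon-carbon double bond and then to a nitrogen with a benzyl group and a hydroxyl group; that long side chain rides along as a passenger. The origin of structures and energies is a neural network potential named OrbMol v2. At the start Pd1 carries bis(dimethylphosphino)propane. Now the atoms that move. In the drawing Pd1-H6 forms while C6-H6 breaks; C6 joins Pd1 as part of the bound alkene.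

The drawing leaves several things open. Does the metal already feel H6 before the step begins? At the start H6 and C6 are held by Pd1 in an agostic contact, which the drawing omits. What charge does the whole carry, and does anything accompany it? The system carries a single positive charge, and the counterion was left out. Which atom sits opposite which on the metal? On Pd1, C3 lies opposite P2 at the start and the former H6 opposite P4 at the end, and no rearranged form was calculated. How does the new alkene lie? The bound alkene ends with its two groups on one side of the double bond.

Now the shape at the three points, beginning with the hydrogen on its way across. C6-H6 passes from 1.16 Å in the starting form to 1.74 Å at the top of the barrier, and at the top of the barrier Pd1-H6 is 1.58 Å, in the final form 1.56 Å. Then come the carbons held by the metal. Pd1-C6 is 2.37 Å in the starting form and 2.29 Å at the top of the barrier. Pd1-C3 moves from 2.06 Å through 2.17 Å at the top of the barrier to 2.26 Å. The bond between those carbons follows along. C3-C6 goes from 1.50 Å in the starting form to 1.41 Å at the top of the barrier and to 1.37 Å in the final form. The phosphorus atoms answer in turn. Pd1-P4 goes from 2.23 Å through 2.33 Å at the top of the barrier to 2.37 Å, and Pd1-P2 is 2.34 Å in the starting form, 2.28 Å at the top of the barrier and 2.24 Å in the final form. One angle completes the picture. The angle P2-Pd1-H6 moves from 85° at the top of the barrier to 73° in the final form.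

Now for the energies, and first where they come from. OrbMol v2 approximates ωB97M-V/def2-TZVPD, and a small network taught at that level on like steps corrected its electronic energies. Here is a note on what those figures contain. Zero-point energy is left out of the electronic energies, while a hydrogen moves in this step. Energies are gas-phase electronic energy, measured from the starting form. The path passes through a saddle point 7.7 kcal/mol above the start. The path started from a single starting conformer. The end lies 6.3 kcal/mol above the start. Read the two barriers together. In one direction, forward or back, the barrier lies near the method's error.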